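`CC(C)(C)[C:4]1=[CH:2][CH2:5][O:1][C:7](=O)[CH2:3]1>>CC(C)(C)[C:4]([CH:2]=[CH2:5])=[CH2:3].O=[C:7]=[O:1]`

`O=[C:7]1[CH2:3][CH:4]=[CH:2][CH2:5][O:1]1>>O=[C:7]=[O:1].[CH2:3]=[CH:4][CH:2]=[CH2:5]`

As drawn, from left to right, either reaction is a retro-hetero-Diels-Alder loss of carbon dioxide from a 3,6-dihydro-2-pyranone to a diene.

One change between the two drawings: the tert-butyl member carries a tert-butyl group on C4, and the hydrogen member carries a hydrogen there. Every other atom is identical, labels included.

Each reactant is a six-membered cyclic ester with one carbon-carbon double bond in the ring. Going round by labels: O1 is the ring oxygen, bonded to the carbonyl carbon C7; C7 is bonded to the methylene C3; C3 to C4; C4 is double-bonded to C2; C2 is bonded to the methylene C5; and C5 closes back to O1.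

Both reactions break the same two bonds, C3-C7 and C5-O1, and no bond forms between atoms that start unconnected. C3-C4 rises to a double bond, C2-C5 rises to a double bond, O1-C7 rises to a double bond, and C4-C2 drops to a single bond.

The changed group sits on C4. Neither breaking bond touches C4, which keeps its three neighbours; it stands directly next to C3, one end of C3-C7.

The products are carbon dioxide, built from C7, O1 and the carbonyl oxygen, and a diene on the chain C3, C4, C2, C5, with each member's group still on C4.

Gaps of 1.0 kcal/mol or less are left uncalled; all barriers here are electronic energies in the gas phase; both members' barriers are counted from the reactant at its lowest located minimum; one set of geometries, from B3LYP-D3(BJ)/def2-SVP, serves both levels.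

The tert-butyl member's barrier stands at 45.3 kcal/mol and the hydrogen member's at 46.8 kcal/mol at M06-2X/def2-TZVP: the two lie 1.5 kcal/mol apart, and the tert-butyl member has the lower barrier.

The tert-butyl member comes to a barrier of 43.8 kcal/mol at ωB97M-V/def2-TZVP, the hydrogen member to one of 45.4 kcal/mol; between the two lies a gap of 1.6 kcal/mol, the tert-butyl member being the lower.

The change from M06-2X/def2-TZVP to ωB97M-V/def2-TZVP moves the tert-butyl member's barrier by -1.5 kcal/mol and the hydrogen member's by -1.4 kcal/mol; with its sign, as the hydrogen member's barrier less the tert-butyl member's, the gap reads +1.5 kcal/mol and then +1.6 kcal/mol: a move of 0.1 kcal/mol.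

Over 387 counted pairs, made of 306 reactions of this class, a barrier's move has a median size of 1.5 kcal/mol, a gap's move one of 0.2 kcal/mol, and eight of ten gaps move by no more than 0.4 kcal/mol; of the 255 pairs whose gap is called at M06-2X/def2-TZVP, the order at ωB97M-V/def2-TZVP is the same in 243, the reverse in none and too close to call in 12; this pair is among those counted.

When a further pair of the class is taken up, take the gap at M06-2X/def2-TZVP as the estimate of the gap at ωB97M-V/def2-TZVP, usually to within 0.4 kcal/mol; against a gap's 0.2 kcal/mol, a barrier's own median move is 1.5 kcal/mol: twice as much or more; the 0.4 kcal/mol comes from the spread of the gaps' moves and says nothing of the error of either level.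

This pair's own move of the gap, 0.1 kcal/mol, lies within the 0.4 kcal/mol that covers eight cases of ten; the tert-butyl member has the lower barrier at M06-2X/def2-TZVP and at ωB97M-V/def2-TZVP alike: the order holds.

How often such an estimate holds was counted on some computed cases of the class; for further cases it may hold less often.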